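In `O=[N+]([O-])c1ccc([N:5]=[N+:3]=[N-:4])cc1.CO[C:8]#[CH:1]>>CO[c:8]1[n:5](-c2ccc([N+](=O)[O-])cc2)[n:3][n:4][cH:1]1`, two new bonds have to be made, N5-C8 and N4-C1, and none is drawn as broken. N5 is the azide nitrogen that carries the aryl ring with its nitro group, and N4 is the terminal nitrogen of the azide. C8 is the alkyne carbon that carries the methoxy group, and C1 is the alkyne carbon that carries hydrogen. The azide thus joins the alkyne through both of its ends, and N5, N3, N4, C1 and C8 close into a five-membered ring. The atoms of N5-N3, N3-N4 and C8-C1 stay bonded to one another in that ring, with the aryl ring on N5 and the methoxy group on C8 standing on neighbouring ring atoms. The step drawn here, read from left to right, is a 1,3-dipolar cycloaddition of an azide to an alkyne.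

How high is the barrier on the way to this ring, and how large is the reaction energy? And how far do these numbers differ from one level of theory to the next on one set of structures? The structures come from a single optimisation: the saddle point, at which the reacting atoms form a ring of five atoms, and the minima on both sides were optimised at B3LYP-D3(BJ)/def2-SVP in the gas phase, and each other level is a single point on those geometries. Here the level is B3LYP-D3(BJ)/def2-SVP in the gas phase, energies are told in electronic energy and a barrier is measured from the separated molecules, save where something else is named. For the saddle point between the azide and the alkyne, the calculation yields a barrier of 11.2 kcal/mol at B3LYP-D3(BJ)/def2-SVP in the gas phase, in electronic energy, above the separated molecules. The step as a whole carries a -76.6 kcal/mol reaction energy at B3LYP-D3(BJ)/def2-SVP in the gas phase, in electronic energy, between the separate, relaxed molecules of the two sides.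

Next in the series is B3LYP/def2-SVP, a single point on those geometries. The saddle point here shows a barrier of 16.4 kcal/mol at B3LYP/def2-SVP//B3LYP-D3(BJ)/def2-SVP in the gas phase, in electronic energy, above the separated molecules. The two sides of the step are separated by a -70.7 kcal/mol reaction energy at B3LYP/def2-SVP//B3LYP-D3(BJ)/def2-SVP in the gas phase, in electronic energy, between the separate, relaxed molecules of the two sides. Set against B3LYP-D3(BJ)/def2-SVP, B3LYP/def2-SVP//B3LYP-D3(BJ)/def2-SVP raises the barrier, counted from the separated molecules, by 5.2 kcal/mol; both barriers are in electronic energy in the gas phase.

The last single point on those geometries gives the same saddle point a barrier of 15.6 kcal/mol at ωB97X-D/def2-SVP//B3LYP-D3(BJ)/def2-SVP in the gas phase, in electronic energy, above the separated molecules. For the step as a whole, the calculation yields a -83.2 kcal/mol reaction energy at ωB97X-D/def2-SVP//B3LYP-D3(BJ)/def2-SVP in the gas phase, in electronic energy, between the separate, relaxed molecules of the two sides. Set against B3LYP-D3(BJ)/def2-SVP, ωB97X-D/def2-SVP//B3LYP-D3(BJ)/def2-SVP raises the barrier, counted from the separated molecules, by 4.4 kcal/mol; both barriers are in electronic energy in the gas phase. Outside that comparison, for steps of this kind the more reliable ωB97M-V/def2-TZVP puts the reaction energy about 7 kcal/mol higher than ωB97X-D/def2-SVP does, which would make it about -76 kcal/mol for this step. ωB97M-V/def2-TZVP also gives this step a barrier of 17.5 kcal/mol.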